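Four bonds occupy us on this board, in `Fc1cccc([CH2:4][OH:5])c1.COC[CH:9]=[O:3]>>Fc1cccc([CH:4]=[O:5])c1.COC[CH2:9][OH:3]`: H4-C9 and H5-O3 form, H4-C4 and O5-H5 break. Let us read the two sides slowly. On the left, C4 carries H4 and is bonded to O5, and O5 carries H5; in the other molecule, C9 is double-bonded to O3. On the right, the former H4 stands on C9 and the former H5 stands on O3. C4-O5 rises to a double bond, and C9-O3 drops to a single bond. The fluorine on the benzene ring and the methoxy group of the other molecule carry none of the named atoms. The step drawn here, read from left to right, is an uncatalysed transfer of two hydrogens from an alcohol to a carbonyl group.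

So far we have read structures. Now we want a number, and a number belongs to a level. We locate the saddle point and the minima on both sides at B3LYP-D3(BJ)/def2-SVP in the gas phase, and every other level we use is a single point on those structures. How high is the barrier at the level of those structures? What does each of the other levels do to it, and in which direction? One convention for the board: unless the sentence names something else, read every energy as electronic energy at B3LYP-D3(BJ)/def2-SVP in the gas phase and every barrier as measured from the separated molecules.

We begin with a change of basis set alone: from B3LYP-D3(BJ)/def2-SVP to B3LYP-D3(BJ)/def2-TZVP//B3LYP-D3(BJ)/def2-SVP the barrier, counted from the separated molecules, rises by 4.7 kcal/mol; both barriers are in electronic energy in the gas phase. Two further levels keep that basis set, and each brings a functional of its own. For the first of them, from B3LYP-D3(BJ)/def2-SVP to M06-2X/def2-TZVP//B3LYP-D3(BJ)/def2-SVP the barrier, counted from the separated molecules, rises by 8.1 kcal/mol; both barriers are in electronic energy in the gas phase. For the second, from B3LYP-D3(BJ)/def2-SVP to PBE0-D3(BJ)/def2-TZVP//B3LYP-D3(BJ)/def2-SVP the barrier, counted from the separated molecules, rises by 1.6 kcal/mol; both barriers are in electronic energy in the gas phase. One level remains, and it stays on the basis set of the optimisation: from B3LYP-D3(BJ)/def2-SVP to ωB97X-D/def2-SVP//B3LYP-D3(BJ)/def2-SVP the barrier, counted from the separated molecules, rises by 4.2 kcal/mol; both barriers are in electronic energy in the gas phase.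

Those are differences. What are the barriers themselves, level by level, in the same order? Keeping the structures of the saddle point and of the minima on both sides as B3LYP-D3(BJ)/def2-SVP gave them, the barrier in electronic energy above the separated molecules in the gas phase is 15.1 kcal/mol at B3LYP-D3(BJ)/def2-SVP, 19.8 kcal/mol at B3LYP-D3(BJ)/def2-TZVP, 23.2 kcal/mol at M06-2X/def2-TZVP, 16.7 kcal/mol at PBE0-D3(BJ)/def2-TZVP and 19.3 kcal/mol at ωB97X-D/def2-SVP.

There remains the energy between the two sides of the board, and we take the levels in the same order once more. What lies between the left side and the right side? We begin at the level of the optimisation, with a -7.8 kcal/mol reaction energy in electronic energy between the separate, relaxed molecules of the two sides at B3LYP-D3(BJ)/def2-SVP in the gas phase. For the change of basis set alone we write a -7.7 kcal/mol reaction energy in electronic energy between the separate, relaxed molecules of the two sides at B3LYP-D3(BJ)/def2-TZVP//B3LYP-D3(BJ)/def2-SVP in the gas phase. The first of the two further functionals carries a -6.8 kcal/mol reaction energy in electronic energy between the separate, relaxed molecules of the two sides at M06-2X/def2-TZVP//B3LYP-D3(BJ)/def2-SVP in the gas phase. The second of them carries a -7.3 kcal/mol reaction energy in electronic energy between the separate, relaxed molecules of the two sides at PBE0-D3(BJ)/def2-TZVP//B3LYP-D3(BJ)/def2-SVP in the gas phase. We end the row on a -7.0 kcal/mol reaction energy in electronic energy between the separate, relaxed molecules of the two sides at ωB97X-D/def2-SVP//B3LYP-D3(BJ)/def2-SVP in the gas phase.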